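On seeing the structures, the forecaster thought of the cyano group on the aryl ring and of the methoxymethyl group on the alkyne. Drawn with its reacting atoms labelled, the step runs `N#Cc1ccc([N:6]=[N+:8]=[N-:4])cc1.COC[C:9]#[CH:2]>>COC[c:9]1[n:6](-c2ccc(C#N)cc2)[n:8][n:4][cH:2]1`. The step drawn here, read from left to right, is a 1,3-dipolar cycloaddition of an azide to an alkyne. Partner A is `N#Cc1ccc([N:6]=[N+:8]=[N-:4])cc1`, which bears N4, N6 and N8, and partner B is `[CH:2]#[C:9]COC`, which bears C2 and C9.

The forecaster reasoned that the cyano group drained electron density from the ring and through it from the azide. It reasoned that this lowered the empty orbital of the azide and made N4 the more electrophilic end. The forecaster judged the methoxymethyl group to be only weakly donating and the alkyne to be essentially unactivated. The forecaster expected the larger filled-orbital lobe of the alkyne to lie on C2. The best orbital match should therefore lie between N4 and C2, and the forecaster expected that contact to be the shorter one at the transition state. N6-C9 was expected to be the longer contact, with a substituent on each of its two atoms. The forecaster guessed a distance for each contact on that reasoning.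

For the barrier, the forecaster reasoned that neither partner was strongly activated and that no catalyst was present. It expected the cyano group to help and the two substituents on neighbouring ring atoms to cost something, and it guessed a figure above the encounter complex from that balance. The forecaster pictured the azide already bending and the alkyne carbons beginning to bend away from linear. It concluded that the transition state would lie neither near the reactants nor near the product, so it judged the position central.

In the calculation, along the path the bonds change in one stage. The optimised saddle point has an N6-C9 distance of 2.28 Å at the transition state. The forecast of 2.30 Å for N6-C9 proved 0.02 Å too long, which counts as a hit. The other new contact has an N4-C2 distance of 2.07 Å. The forecast of 2.15 Å for N4-C2 proved 0.08 Å too long, which counts as a hit. Side by side, N4-C2 at the transition state, 2.07 Å, is shorter than N6-C9, 2.28 Å. The closed ring has an N6-C9 distance of 1.37 Å at the product end of the path and an N4-C2 distance of 1.36 Å.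

The bonds themselves come next, and by bond order is meant the Wiberg bond order in the IAO basis, by charge the IAO charge, at B3LYP-D3(BJ)/def2-SVP. The saddle point shows an N6-C9 bond order of 0.24 at the transition state and an N4-C2 bond order of 0.35. The carbon pair of the alkyne stands at a C9-C2 bond order of 2.52, and the azide shows an N8-N4 bond order of 2.09. N6-C9 stands at 20% of its change in bond order, and N4-C2 stands at 26% of its change in bond order. On average the two forming bonds stand at 23% of their change in bond order. The blind forecast that the transition state would be central does not hold: this is an early transition state.

The frontier orbitals of the isolated partners are the next question, and the gap from the HOMO of partner A to the LUMO of partner B at B3LYP-D3(BJ)/def2-SVP, 7.5 eV, is larger than the gap from the HOMO of partner B to the LUMO of partner A at B3LYP-D3(BJ)/def2-SVP, 5.3 eV. Across the two partners, partner A has taken up 0.08 e of charge at the transition state, and partner B has given up 0.08 e of charge at the transition state.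

The energies remain. The setting, unless another is named: electronic energy, ωB97X-D/def2-TZVP//B3LYP-D3(BJ)/def2-SVP, the gas phase, with a barrier measured from the complex of the two partners. Between the minima on the two sides of the path lies a reaction energy of -66.3 kcal/mol in electronic energy between the minima at the two ends of the path at ωB97X-D/def2-TZVP//B3LYP-D3(BJ)/def2-SVP in the gas phase. The saddle point demands 18.8 kcal/mol of electronic energy to distort partner A into its transition-state shape at B3LYP-D3(BJ)/def2-SVP in the gas phase. Partner B asks 8.5 kcal/mol of electronic energy to distort partner B into its transition-state shape at B3LYP-D3(BJ)/def2-SVP in the gas phase. Against these two costs stands an electronic interaction energy of -18.0 kcal/mol between the two distorted partners at the transition state at B3LYP-D3(BJ)/def2-SVP in the gas phase. Keeping the structures of the saddle point and of the minima on both sides as B3LYP-D3(BJ)/def2-SVP gave them, the barrier in electronic energy above the complex of the two partners in the gas phase is 17.4 kcal/mol at B3LYP-D3(BJ)/def2-SVP, 20.1 kcal/mol at B3LYP-D3(BJ)/def2-TZVP, 23.0 kcal/mol at ωB97X-D/6-311+G(d,p), 21.5 kcal/mol at ωB97X-D/def2-SVP and 24.4 kcal/mol at ωB97X-D/def2-TZVP. The blind forecast of 23.5 kcal/mol for the barrier in electronic energy above the complex of the two partners at ωB97X-D/def2-TZVP//B3LYP-D3(BJ)/def2-SVP in the gas phase proved 0.9 kcal/mol too low, which counts as a hit.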